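Drawn with its labels, the step is `CC(C)C/[C:9](=[N:7]\C)[O:5][C:6](C)=O>>CC(C)C[C:9]([N:7](C)[C:6](C)=O)=[O:5]`. A methyl group sits on N7. C9 carries an isobutyl group, joined through its methylene carbon, and C6 carries a methyl group and a carbonyl oxygen. As drawn, from left to right, this step is a Mumm rearrangement.

What is the molecule on the left? `C/[N:7]=[C:9](\CC(C)C)[O:5][C:6](C)=O` is an open-chain imidate: N7 is double-bonded to C9, and C9 is single-bonded to O5. O5 is bonded to C9 and to C6, the carbon of an acetyl group.

What is the molecule on the right? `C[C:6](=O)[N:7](C)[C:9](=[O:5])CC(C)C` is an open-chain imide: N7 is bonded to three carbons, those of its methyl group, C9 and C6. C9 and C6 are both carbonyl carbons here, and O5 is the carbonyl oxygen of C9.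

Which bonds are new and which are gone? C6 passes from O5 to N7: N7-C6 forms and O5-C6 breaks. Across the same step, C9-O5 rises to a double bond and C9-N7 drops to a single bond.

Reaction energies are differences between the reactant and the product, each at its lowest located minimum; electronic energies in the gas phase are used throughout; the geometries come from B3LYP-D3(BJ)/def2-SVP and stay the same at both levels. For this step the calculation gives a reaction energy of -18.5 kcal/mol at B3LYP-D3(BJ)/def2-SVP and of -16.0 kcal/mol at ωB97M-V/def2-TZVP, a shift of +2.5 kcal/mol. Over 147 counted steps of this class, the shift has its median at +2.3 kcal/mol; +1.5 kcal/mol to +3.1 kcal/mol holds eight of ten; this step, one of those counted, lies inside that span. For a further step of this class, the reaction energy at ωB97M-V/def2-TZVP is estimated as the one at B3LYP-D3(BJ)/def2-SVP plus 2.3 kcal/mol, with a margin of 0.8 kcal/mol (how far that span reaches from its median); it is the shift's spread that the margin measures: how near either level comes to the true value is another matter. This step by the rule: -18.5 kcal/mol plus 2.3 kcal/mol comes to -16.2 kcal/mol, against -16.0 kcal/mol at ωB97M-V/def2-TZVP, 0.2 kcal/mol away, inside the margin.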